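Question: how high is the barrier of the step `COC(=O)[C:1]1=[C:7](c2cccc(F)c2)[O:8][C:2](=[O:9])[C:4]1=[O:6]>>COC(=O)[C:1]([C:7](c1cccc(F)c1)=[O:8])=[C:4]=[O:6].[C-:2]#[O+:9]`, and what does its transition state look like?

The forecaster thought straight away that C2 would leave with O9 as carbon monoxide and that the other four ring atoms would unfold into an open chain. The forecaster reasoned that the ester group and the aryl ketone taking shape on C7 would conjugate with the developing ketene. It reasoned that this would ease the cost of the reaction and lower the barrier. It thought that the two adjacent carbonyls would make C2-C4 weak from the start. It expected C2-C4 to be stretched beyond bonding range at the transition state, since that cleavage would let the O6 carbonyl start to become a ketene. It expected O8-C2 to be only moderately elongated, since the leaving carbon should hold on to that oxygen until late. The forecaster judged that bond breaking would be advanced while the product was still forming, and it concluded that the transition state would be central.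

As drawn, from left to right, this step is a loss of carbon monoxide from a furan-2,3-dione to an alpha-oxoketene.

The reactant has a five-membered ring. Its members, in order, are C1, C7, O8, C2 and C4. The ester group stands on C1, the fluorophenyl ring on C7, and the carbonyl oxygens O9 and O6 on C2 and C4. Two bonds break as drawn, O8-C2 and C2-C4, and both belong to C2. In the open chain O8-C7 rises to a double bond, C1-C7 drops to a single bond and C4-C1 rises to a double bond, while in the departing carbon monoxide C2-O9 rises to a triple bond.

Now the saddle point itself, which carries a single imaginary frequency of 256i cm-1. For the path as a whole, the path runs in one stage. The ring bond to oxygen spans O8-C2 at 1.39 Å at the reactant end of the path to O8-C2 at 2.07 Å at the transition state. The forecast of 1.60 Å for O8-C2 was 0.47 Å too short. Between the two ring carbons, the distance spans C2-C4 at 1.54 Å at the reactant end of the path to C2-C4 at 2.07 Å at the transition state. The forecast of 2.05 Å for C2-C4 was 0.02 Å too short, which counts as a hit.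

The electrons come next. Charges are IAO charges and bond orders are Wiberg bond orders in the IAO basis, at B3LYP-D3(BJ)/def2-SVP. The two breaking bonds stand at an O8-C2 bond order of 0.24 at the transition state and a C2-C4 bond order of 0.36. The chain that remains shows an O8-C7 bond order of 1.61, a C4-C1 bond order of 1.37 and a C1-C7 bond order of 1.13. The two carbonyl groups show a C2-O9 bond order of 2.40 and a C4-O6 bond order of 1.99. The departing carbon moves from C2 with a charge of 0.47 e at the reactant end of the path to C2 with a charge of 0.28 e at the transition state. Its ring neighbour moves from C4 with a charge of 0.30 e at the reactant end of the path to C4 with a charge of 0.44 e at the transition state.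

How far has the breaking come? O8-C2 has made 76% of its change in bond order, and C2-C4 has made 59% of its change in bond order. The two breaking bonds have made 67% of their change in bond order on average, with a synchronicity of 0.87 at the transition state. At the transition state, O8-C2 is further along than C2-C4. The blind forecast that the transition state would be central does not hold: the transition state is late.

The energies close the answer. Unless something else is named, an energy here is a free energy (low modes after Grimme, 1 atm) at PBE0-D3(BJ)/def2-TZVP on geometries from B3LYP-D3(BJ)/def2-SVP in the gas phase, and a barrier is counted from the reactant at its lowest located minimum. The step as a whole comes with a reaction energy of 7.5 kcal/mol in free energy (low modes after Grimme, 1 atm) between the separate, relaxed molecules of the two sides at PBE0-D3(BJ)/def2-TZVP//B3LYP-D3(BJ)/def2-SVP in the gas phase. For the barrier itself, keeping the structures of the saddle point and of the minima on both sides as B3LYP-D3(BJ)/def2-SVP gave them, the barrier in free energy (low modes after Grimme, 1 atm) above the reactant at its lowest located minimum in the gas phase is 27.1 kcal/mol at B3LYP-D3(BJ)/def2-SVP, 23.7 kcal/mol at M06-2X/6-311+G(d,p), 33.4 kcal/mol at PBE0-D3(BJ)/def2-SVP, 25.6 kcal/mol at ωB97X-D/6-311+G(d,p) and 29.6 kcal/mol at PBE0-D3(BJ)/def2-TZVP. The blind forecast of 28.0 kcal/mol for the barrier in free energy (low modes after Grimme, 1 atm) above the reactant at its lowest located minimum at PBE0-D3(BJ)/def2-TZVP//B3LYP-D3(BJ)/def2-SVP in the gas phase was 1.6 kcal/mol too low, which counts as a hit. For steps of this kind the more reliable ωB97M-V/def2-TZVP puts the reaction energy about 11 kcal/mol lower than PBE0-D3(BJ)/def2-TZVP does, which would make it about -4 kcal/mol in free energy for this step. In free energy the step is therefore downhill, not uphill.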